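What sits at the reacting atoms of `[CH:9]#[CH:8].CCO[BH:6]OCC>>CCO[B:6](OCC)[CH:9]=[CH2:8]`? In `CCO[BH:6]OCC`, B6 bears two ethoxy groups, each bound through its oxygen, and the hydrogen H6. In `[CH:9]#[CH:8]`, C9 and C8 are joined by a triple bond and each bears one hydrogen of its own, with no other group on either carbon. The two carbons are alike as drawn.

The step drawn here, read from left to right, is a hydroboration of an alkyne by a free monomeric borane, boron and hydrogen adding to one side over four centres.

Which bonds change, and between which atoms? C9-B6 forms and C8-H6 forms, and B6-H6 breaks. C9-C8, drawn triple in the reactant, is drawn double in the product.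

What is new in `[CH2:8]=[CH:9][B:6](OCC)OCC`? C9 now bears boron and one hydrogen, C8 bears two hydrogens, and B6 bears no hydrogen.

Barriers from the separated molecules, in electronic energy, in the gas phase, on geometries optimised at B3LYP-D3(BJ)/def2-SVP.

+2.9 kcal/mol: by so much this step's barrier moves from B3LYP-D3(BJ)/def2-SVP, 33.2 kcal/mol, to ωB97M-V/def2-TZVP, 36.1 kcal/mol. That move has a median of +1.5 kcal/mol in its class (67 steps computed alike) and runs from +1.0 kcal/mol to +2.9 kcal/mol in eight of ten: this step lies at the upper edge of that span. The rule to carry over to a next step of this class computed alike: barrier at B3LYP-D3(BJ)/def2-SVP plus the class's median gives the barrier at ωB97M-V/def2-TZVP, within 1.4 kcal/mol for eight of ten or more of the steps counted. This step's own barriers, 33.2 kcal/mol at B3LYP-D3(BJ)/def2-SVP and 36.1 kcal/mol at ωB97M-V/def2-TZVP, differ by 2.9 kcal/mol; adding the median gives 34.7 kcal/mol and leaves 1.4 kcal/mol: within the allowance. The 67 steps counted include this step.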